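Start with what the drawing itself can vouch for: `C[C:3](=[O:9])[C-:2](C)[N+:8]#[C:1]C1CC1>>C[c:3]1[o:9][c:1](C2CC2)[n:8][c:2]1C`. On the left, C3 carries a methyl group and the carbonyl oxygen O9. Its neighbour C2 carries a second methyl group and a formal negative charge. N8 carries a formal positive charge and links C2 to C1, and C1 bears the cyclopropyl group.

The step drawn here, read from left to right, is a ring closure of a C-acyl nitrile ylide to an oxazole.

The product on the right holds a five-membered ring. The bond that has to form is C1-O9, and no bond is drawn as breaking. Yet C2-C3, C3-O9 and C1-N8 are each drawn differently on the two sides. What, then, has to be established? How much charge do the two closing atoms bear, how long is the new bond at the saddle point, and how much have its neighbours changed by then?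

Terms need fixing ahead of any answer: by bond order is meant the Wiberg bond order in the IAO basis, by charge the IAO charge, at B3LYP-D3(BJ)/def2-SVP. Take the charges. The starting structure has -0.45 e on O9 at the reactant end of the path, alongside 0.02 e on C1. The saddle point has -0.46 e on O9 at the transition state, alongside 0.10 e on C1.

Now the distance between the closing atoms. The optimised structure has C1-O9 measuring 2.44 Å, to be set beside C1-O9 measuring 1.36 Å at the product end of the path.

Does that distance stand for a real bond yet? The calculation finds C1-O9 with a bond order of 0.18 at the transition state, and C1-O9 stands at 11% of its change in bond order. What of the neighbouring bonds? They stand as C2-C3 with a bond order of 1.16, C3-O9 with a bond order of 1.65 and C1-N8 with a bond order of 2.03.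

Where on the path does this saddle point lie? This is an early transition state.

Two questions remain: how high is the climb, and where does the step end? Here energies are given in electronic energy with zero-point energy at M06-2X/def2-TZVP//B3LYP-D3(BJ)/def2-SVP in the gas phase and a barrier is counted from the minimum at the reactant end of the path, unless something else is named. The path crosses a barrier that comes to 2.4 kcal/mol in electronic energy with zero-point energy above the minimum at the reactant end of the path at M06-2X/def2-TZVP//B3LYP-D3(BJ)/def2-SVP in the gas phase. The step ends with a reaction energy that comes to -46.6 kcal/mol in electronic energy with zero-point energy between the minima at the two ends of the path at M06-2X/def2-TZVP//B3LYP-D3(BJ)/def2-SVP in the gas phase.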